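Notes to self on this hydrogen move. Start with the reactant, `C[C:8](=[O:7])/[CH:1]=[C:4](\[CH3:5])OC(C)=O`: C4 carries the ester group through its oxygen, plus the methyl carbon C5, and C4 is double-bonded to C1. C1 is joined to C8, which carries a second methyl group and the carbonyl oxygen O7. H5 is one of the hydrogens on C5. The labelled reaction is `CC(=O)O/[C:4](=[CH:1]/[C:8](C)=[O:7])[CH3:5]>>CC(=O)O[C:4](/[CH:1]=[C:8](/C)[OH:7])=[CH2:5]`.

Reading across the arrow, C5-H5 breaks and H5-O7 forms. C5-C4 rises to a double bond, C4-C1 drops to a single bond, C1-C8 rises to a double bond and C8-O7 drops to a single bond.

As drawn, from left to right, this step is a [1,5] sigmatropic shift of hydrogen from a methyl group, cis to the carbonyl group, to the oxygen of an enone or enal, giving a dienol.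

From the structures one would expect the barrier to come mainly from stretching C5-H5 at a methyl carbon, which the forecaster mistook for an unactivated one, though C5 is allylic. The forecaster reasoned that O7 would ease this cost, since the new H5-O7 bond should be strong. It thought the ester oxygen on C4 should help a little by donating into the developing C5-C4 double bond. The forecaster reasoned that trading a carbonyl and a methyl carbon-hydrogen bond for a hydroxyl and a carbon-carbon double bond would cost energy. It expected the extended conjugation of the diene to recover part of that cost.

Time for energies. What follows is electronic energy at ωB97M-V/def2-TZVP on geometries from B3LYP-D3(BJ)/def2-SVP in the gas phase, with each barrier counted from the reactant at its lowest located minimum, wherever nothing else is named.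

The saddle point comes with a 29.4 kcal/mol barrier above the reactant at its lowest located minimum, in electronic energy at ωB97M-V/def2-TZVP//B3LYP-D3(BJ)/def2-SVP in the gas phase. The blind forecast of 33.0 kcal/mol for the barrier in electronic energy above the reactant at its lowest located minimum at ωB97M-V/def2-TZVP//B3LYP-D3(BJ)/def2-SVP in the gas phase proved 3.6 kcal/mol too high.

From where is that counted? The minimum at the reactant end of the path is a starting point of its own, and the calculation gives a 29.4 kcal/mol barrier above the minimum at the reactant end of the path, in electronic energy at ωB97M-V/def2-TZVP//B3LYP-D3(BJ)/def2-SVP in the gas phase.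

Now the same geometries under other methods: the barrier in electronic energy above the reactant at its lowest located minimum in the gas phase, always with the saddle point and the minima on both sides as optimised at B3LYP-D3(BJ)/def2-SVP, comes to 27.4 kcal/mol at B3LYP-D3(BJ)/def2-SVP, 25.7 kcal/mol at PBE0-D3(BJ)/def2-SVP, 30.2 kcal/mol at ωB97X-D/6-311+G(d,p), 29.3 kcal/mol at ωB97X-D/def2-SVP and 29.4 kcal/mol at ωB97M-V/def2-TZVP. Taking the geometry's own functional as reference, from B3LYP-D3(BJ)/def2-SVP to PBE0-D3(BJ)/def2-SVP//B3LYP-D3(BJ)/def2-SVP the barrier, counted from the reactant at its lowest located minimum, falls by 1.7 kcal/mol; both barriers are in electronic energy in the gas phase. Next along, from B3LYP-D3(BJ)/def2-SVP to ωB97X-D/6-311+G(d,p)//B3LYP-D3(BJ)/def2-SVP the barrier, counted from the reactant at its lowest located minimum, rises by 2.8 kcal/mol; both barriers are in electronic energy in the gas phase. Then, from B3LYP-D3(BJ)/def2-SVP to ωB97X-D/def2-SVP//B3LYP-D3(BJ)/def2-SVP the barrier, counted from the reactant at its lowest located minimum, rises by 1.9 kcal/mol; both barriers are in electronic energy in the gas phase.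

Continuum models come last. Starting with the polar one, the barrier, counted from the reactant at its lowest located minimum, rises by 1.1 kcal/mol on the way from the gas phase into a conductor-like polarizable continuum model of acetonitrile, at B3LYP-D3(BJ)/def2-SVP, in electronic energy. Staying with that solvent, the barrier, counted from the reactant at its lowest located minimum, moves by 0.9 kcal/mol on the way from the gas phase into the SMD (solvation model based on density) continuum model of acetonitrile, at B3LYP-D3(BJ)/def2-SVP, in electronic energy: the two values count as about the same. Switching solvent, the barrier, counted from the reactant at its lowest located minimum, moves by 0.6 kcal/mol on the way from the gas phase into a conductor-like polarizable continuum model of toluene, at B3LYP-D3(BJ)/def2-SVP, in electronic energy: the two values count as about the same. With the second model of that solvent, the barrier, counted from the reactant at its lowest located minimum, moves by 0.5 kcal/mol on the way from the gas phase into the SMD (solvation model based on density) continuum model of toluene, at B3LYP-D3(BJ)/def2-SVP, in electronic energy: the two values count as about the same.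

The step lands on `C=C(/C=C(/C)O)OC(C)=O`. This end of the path carries a reaction energy that comes to 10.1 kcal/mol between the minima at the two ends of the path, in electronic energy at ωB97M-V/def2-TZVP//B3LYP-D3(BJ)/def2-SVP in the gas phase. Counting each species on its own yields a reaction energy that comes to 9.9 kcal/mol between the reactant and the product, each at its lowest located minimum, in electronic energy at ωB97M-V/def2-TZVP//B3LYP-D3(BJ)/def2-SVP in the gas phase. The geometry's own functional shows a reaction energy that comes to 12.4 kcal/mol between the minima at the two ends of the path, in electronic energy at B3LYP-D3(BJ)/def2-SVP in the gas phase. The blind forecast of 8.0 kcal/mol for the reaction energy in electronic energy between the reactant and the product, each at its lowest located minimum at ωB97M-V/def2-TZVP//B3LYP-D3(BJ)/def2-SVP in the gas phase proved 1.9 kcal/mol too low, which counts as a hit.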